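`C=[CH:2][C:5](=[O:1])[C:6](C)=[C:7](N)N`

Two bonds carry this rearrangement: C7-C2 forms and C5-C2 breaks. The reactant is `C=[CH:2][C:5](=[O:1])[C:6](C)=[C:7](N)N` and the product is `C=[CH:2][C:7](N)(N)[C:6](C)=[C:5]=[O:1]`.

What do the drawings say about the atoms involved? C2 is the inner carbon of a vinyl group, and in the reactant it is bonded to the carbonyl carbon C5. C5 carries O1 and is joined to C6, which bears a methyl group. C6 is double-bonded to C7, and C7 holds two amino groups. In the product the vinyl group stands on C7, which now has four single bonds. C5 is left with two neighbours, O1 and C6, and is drawn with a double bond to each.

What happens to the carbon chain between the two ends? C7-C6 drops to a single bond, and C5-C6 rises to a double bond. The vinyl carbon passes from one end of the three-carbon unit to the other, so C2, C5, C6 and C7 make up the ring of four atoms at the transition state.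

That leaves these questions open. How high does the energy stand along the way? Where on the path does the transition state lie? Does the vinyl group change partners in a single pass, or is there a stop between?

Some conventions come in ahead of the numbers. In what follows, energies are given in electronic energy at B3LYP-D3(BJ)/def2-SVP in the gas phase, unless something else is named, and a barrier is counted from the minimum at the reactant end of the path. For the bonds, the bond orders are of Wiberg's kind, in the IAO basis.

Is there a stop on the way? According to the calculation, the path runs in one stage.

How do the old and the new bond to C2 stand on the reactant side of the summit? The calculation gives a point there: at 27% of the stretch of the path in which the bonds change the electronic energy at B3LYP-D3(BJ)/def2-SVP in the gas phase is 51.9 kcal/mol above the minimum at the reactant end of the path, with C7-C2 at 2.23 Å (bond order 0.14), C5-C2 at 1.72 Å (0.75).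

The next thing to look for is the summit itself. Where is it? In the calculation, the transition state lies at 51% of the stretch of the path in which the bonds change. As a verdict on its place, judged by how far the bond changes have come, the transition state is central.

At which points do the two bonds to C2 reach the middle of their change? The calculation gives that C5-C2 is half changed at 48% of the stretch of the path in which the bonds change, and that C7-C2 is half changed at 54% of that stretch.

What does the same pair of bonds look like on the product side of the summit? There, at 76% of the stretch of the path in which the bonds change the electronic energy at B3LYP-D3(BJ)/def2-SVP in the gas phase is 50.9 kcal/mol above the minimum at the reactant end of the path, with C7-C2 at 1.78 Å (bond order 0.76), C5-C2 at 2.11 Å (0.17).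

How high is the summit? The calculation gives a 61.4 kcal/mol barrier in electronic energy above the minimum at the reactant end of the path at B3LYP-D3(BJ)/def2-SVP in the gas phase. With energies taken at a second level on the same geometries, it gives a 63.2 kcal/mol barrier in electronic energy above the minimum at the reactant end of the path at ωB97M-V/def2-TZVP//B3LYP-D3(BJ)/def2-SVP in the gas phase.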